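`C/[C:5](C1OCCO1)=[S+:2]\[O-:7].O=C[CH:6]=[CH2:3]`

At the saddle point of this step the reacting atoms C5, S2, O7, C3 and C6 form a ring of five atoms, and the reaction that brings them into it is drawn as `C/[C:5](C1OCCO1)=[S+:2]\[O-:7].O=C[CH:6]=[CH2:3]>>C[C@@:5]1(C2OCCO2)[S:2][O:7][CH2:3][C@@H:6]1C=O`. The step drawn here, read from left to right, is a 1,3-dipolar cycloaddition of a sulfine (a thiocarbonyl oxide) to an alkene. The sulfine `C/[C:5](C1OCCO1)=[S+:2]\[O-:7]` supplies three of those atoms in a chain: C5 is double-bonded to S2, S2 carries the formal positive charge, and O7, singly bonded to S2, carries the formal negative charge. C5 bears two groups: a methyl group and a dioxolane ring, attached through the ring carbon that stands between the two ring oxygens. The dioxolane ring has five atoms of its own, and none of its bonds appears among those that change. The alkene `O=C[CH:6]=[CH2:3]` supplies the other two atoms, C6 and C3, joined by a double bond. C3 is an unsubstituted methylene end. C6 carries one hydrogen and a formyl group, and the carbon of that group is bonded directly to C6. Reading the labels across the arrow gives the connectivity. Two bonds form: C5-C6 joins the carbon of the sulfine to the formyl-bearing carbon of the alkene, and O7-C3 joins the oxygen of the sulfine to the methylene end. C5-S2 drops to a single bond, and C6-C3 drops to a single bond. S2-O7 is drawn single on both sides of the arrow. No bond is drawn as breaking. Both formal charges are absent from the product `C[C@@:5]1(C2OCCO2)[S:2][O:7][CH2:3][C@@H:6]1C=O`, a neutral saturated ring of five atoms that runs from C5 through S2, O7, C3 and C6 back to C5. In that ring C5 has four neighbours other than hydrogen: S2, C6, the methyl group and the dioxolane ring. C6 has C5, C3, the formyl group and its hydrogen, while C3 is a methylene group between O7 and C6. The methyl group, the dioxolane ring and the formyl group therefore stand on adjacent ring atoms. The product is drawn with a defined configuration at both C5 and C6. The transition state has the endo shape, with the formyl group turned s-trans to the reacting C6-C3 double bond. Energies are electronic, at B3LYP-D3(BJ)/def2-SVP in the gas phase, counted from the complex of the two partners; how far a bond has come means the share made of its change in Wiberg bond order between the path's two ends. 17.5 kcal/mol is the barrier, -25.0 kcal/mol the reaction energy. The saddle point in numbers: C5-C6 2.38 Å (bond order 0.30) and O7-C3 1.92 Å (bond order 0.47). 40%: so far, on the mean, the two forming bonds have come at the saddle point; over 299 steps of the class, computed alike, the median is 37%, and the middle eight tenths run from 33% to 39%: this step lies at the upper edge of that span, within a point of its end. These steps split at their median reaction energy, -30.6 kcal/mol: the more downhill half has its saddle points at a median of 36%, the other half at 38%: in this class the bonds have come less far at the saddle points of the more downhill steps; this step is of the less downhill half. Three classes computed alike, in the order of their median reaction energies, each with that median and with the median of how far the bonds have come at its saddle points: a 1,3-dipolar cycloaddition of a nitrile imine to an alkyne, 149 steps: -107.9 kcal/mol, 15%; this step's class, 299 steps: -30.6 kcal/mol, 37%; a four-electron ring opening of a 1-azetine, 284 steps: -6.2 kcal/mol, 46%. Eight of ten or more of the steps of this step's class keep within 4 points of its median; allow for as much on a next step of the class; less far the more downhill that next step is. The def2-SVP basis is too small for the bonds of oxidised sulfur. On the same geometries the more reliable ωB97M-V/def2-TZVP gives this step a barrier of 26.1 kcal/mol and a reaction energy of -21.5 kcal/mol. At ωB97M-V/def2-TZVP the median reaction energy for this step's class would be about -27 kcal/mol in place of -30.6 kcal/mol.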